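`C[C@@H:8](c1c(F)c(F)c(F)c(F)c1F)[c:5]1[n:3][o:7][c:9](=O)[o:4]1>>C[C@@H:8](c1c(F)c(F)c(F)c(F)c1F)[N:3]=[C:5]=[O:4].O=[C:9]=[O:7]`

`CC[C@@H:8](C)[c:5]1[n:3][o:7][c:9](=O)[o:4]1>>CC[C@@H:8](C)[N:3]=[C:5]=[O:4].O=[C:9]=[O:7]`

Read from left to right, both reactions drawn here are of one class: each is a loss of carbon dioxide from a dioxazolone to an isocyanate (the Lossen type).

Common to the pentafluorophenyl member and the ethyl member is a five-membered dioxazolone ring that carries one side chain. Around that ring the atoms run C5, N3, O7, C9, O4 and back to C5. C9 also bears an exocyclic carbonyl oxygen, and C5 bears the side chain through C8. In both members C8 holds a methyl group and a hydrogen.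

The change as drawn is likewise common to both members. The C8-N3 bond forms, while the C8-C5, N3-O7 and C9-O4 bonds break. The C5-O4 bond rises to a double bond, and the O7-C9 bond rises to a double bond.

The one group that differs is the remaining substituent on C8. In the pentafluorophenyl member it is a benzene ring bonded through one ring carbon, with fluorine on each of the other five ring carbons. In the ethyl member it is a two-carbon chain bonded through its methylene carbon. C8 gains one bond and loses one, and the changed group stands directly on this reacting atom.

Each reaction gives two products. One is an isocyanate in which N3, C5 and O4 form the isocyanate group, with C8 and its substituents on N3. The other is carbon dioxide, made up of C9, O7 and the carbonyl oxygen.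

No structure is optimised anew for either level: the geometries are those of B3LYP-D3(BJ)/def2-SVP; a barrier means, for both members, the height above the reactant at its lowest located minimum; electronic energy and the gas phase apply to every barrier here; gaps of 1.0 kcal/mol or less are left uncalled.

At B3LYP-D3(BJ)/def2-SVP the barrier is 38.2 kcal/mol for the pentafluorophenyl member and 36.8 kcal/mol for the ethyl member; the ethyl member's is the lower by 1.4 kcal/mol.

At ωB97M-V/def2-TZVP one finds a barrier of 42.6 kcal/mol for the pentafluorophenyl member and of 40.9 kcal/mol for the ethyl member: the ethyl member has the lower barrier, by 1.7 kcal/mol.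

Going from B3LYP-D3(BJ)/def2-SVP to ωB97M-V/def2-TZVP, the barrier of the pentafluorophenyl member moves by +4.4 kcal/mol, that of the ethyl member by +4.1 kcal/mol; the gap between the two, counted as the ethyl member's barrier less the pentafluorophenyl member's, changes from -1.4 kcal/mol to -1.7 kcal/mol, by 0.3 kcal/mol.

Across 269 counted pairs of 190 reactions in this class, 3.3 kcal/mol is the median size of a barrier's move and 0.3 kcal/mol that of a gap's; eight of ten gaps move by 0.7 kcal/mol or less; of the 63 pairs whose gap is called at B3LYP-D3(BJ)/def2-SVP, the order at ωB97M-V/def2-TZVP is the same in 34, the reverse in 1 and too close to call in 28; this pair is one of those counted.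

As for a further pair of this class, take the gap at B3LYP-D3(BJ)/def2-SVP as the estimate of the gap at ωB97M-V/def2-TZVP, usually to within 0.7 kcal/mol; a single barrier is another matter: its median move, 3.3 kcal/mol, is at least twice the gap's, 0.3 kcal/mol; what is counted is what the change of level does to a pair's gap, not the error of either level.

For this pair the gap's move is 0.3 kcal/mol: within the 0.7 kcal/mol that covers eight cases of ten; the ethyl member has the lower barrier at B3LYP-D3(BJ)/def2-SVP and at ωB97M-V/def2-TZVP alike: the order holds.

How often such an estimate holds was counted on some computed cases of the class; for further cases it may hold less often.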